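Start with the groups next to the metal, shown here in the step you asked about: `[Rh+2:5]<-1<-2<-3<-4(<-[n:1]5ccccc5-c5[cH:6]c(cc(n5)-c5ncccc5)-c5ccoc5)([O:4]C(C)=[O:3])<-[c]5(C)[c]1([c]4(C)[c]2(C)[c-]53C)C>>[Rh+2:5]<-1<-2<-3<-4<-5(<-[c]6(C)[c]2([c-]3(C)[c]4([c]56C)C)C)(<-[O:4]=C([OH:3])C)[c:6]2c(-c3cccc[n:1]13)nc(-c1ncccc1)cc2-c1cocc1`. At the start Rh5 holds pentamethylcyclopentadienyl and acetate. The pyridine ring also sits on Rh5 through N1, and the acetate holds on through O4, with O3 unattached. Arrows mark atoms through which ligands lend electrons to the metal, and neighbouring carbons with arrows are held side-on as one unit. At the start C6 touches Rh5, a contact that is not drawn. As drawn, Rh5-C6 and H6-O3 form, and C6-H6 breaks. The step is a carbon-hydrogen cleavage at rhodium in which a bound carboxylate takes the hydrogen. The whole carries one positive charge in all, with no counterion. Energies and structures are those of OrbMol v2, which is a neural network potential.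

A forecaster reasoned about this step blind, given the structures, the kind of step and a remark on the starting form, and no number. It took the cationic metal for an electron-poor centre and judged that much of the cost of approach and of opening a site had been paid before the climb began. It saw O3 sitting near H6 as an internal base, and it pictured a concerted deprotonation through a six-membered ring, with a low barrier. It then worried that the furyl group beside C6 had to twist and press against the methyl groups as the aryl plane settled in, which it thought would push the barrier a little above that of an unhindered case. For the overall step it weighed the new metal-carbon bond and chelate against trading an acetate oxygen for weaker neutral donation from the acid's carbonyl oxygen, and it settled on roughly thermoneutral, perhaps slightly uphill. It placed the saddle point early to central, with the metal-carbon bond almost formed, C6-H6 clearly stretched and the proton partway to O3.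

How high is the climb you asked about? OrbMol v2 approximates ωB97M-V/def2-TZVPD, and a small network trained at this level on similar steps corrected the electronic energies. The barrier starts from the form with a free carboxylate arm, not from the chelate. Gas-phase electronic energy is meant, counted from the first minimum. The step takes a climb of 8.4 kcal/mol to the saddle point. The barrier is that of one starting conformer. On the barrier the forecaster named 10.0 kcal/mol, which is 1.6 kcal/mol too high. Counted from the start, the final form is 4.6 kcal/mol lower, and the calculation gives 13.0 kcal/mol for the reverse step. The guess for the end minus the start, 1.0 kcal/mol, lay 5.6 kcal/mol too high. The electronic energies hold no zero-point energy, while a hydrogen moves in this step.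

Now follow the atoms through the same step. At the finish, O3 carries the former H6, O4 stays on Rh5, and Rh5, N1 and C6 sit in a ring of five members. Rh5-C6 is 2.20 Å at the top, against 2.56 Å at the outset and 2.06 Å at the finish. The guess for Rh5-C6 at the saddle, 2.21 Å, ended up 0.01 Å too long. C6-H6 runs from 1.10 Å at the outset to 1.34 Å at the top. On C6-H6 at the saddle point the forecaster named 1.33 Å, which is 0.01 Å too short. H6-O3 is 1.30 Å at the top and 0.99 Å at the finish. At the top Rh5-O4 reads 2.11 Å; it is 2.06 Å at the outset and 2.18 Å at the finish. Rh5-N1 passes from 2.12 Å at the outset to 2.10 Å at the top and to 2.09 Å at the finish. The angle C6-H6-O3 measures 170° at the top. At the top the angle N1-Rh5-C6 is 77°, at the finish 79°. At the top the angle O4-Rh5-C6 comes to 99°.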